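Notes to self, groups at the reacting atoms come first. In `[CH:1]#[N+:6][O-:7]`, C1 carries one hydrogen and is triply bonded to N6, N6 has the formal plus charge, and O7, on N6, has the formal minus charge. The partner, `c1coc([C:5]#[N:8])n1`, is an oxazole with a cyano group on the ring carbon between the ring oxygen and the ring nitrogen: C5 is the cyano carbon, bonded to that ring carbon, and N8 is the terminal cyano nitrogen, with no substituent on it. The whole step as drawn: `[CH:1]#[N+:6][O-:7].c1coc([C:5]#[N:8])n1>>c1coc(-[c:5]2[o:7][n:6][cH:1][n:8]2)n1`. As drawn, from left to right, this step is a 1,3-dipolar cycloaddition of a nitrile oxide to a nitrile. Two bonds form, C1-N8 and O7-C5, and no drawn bond breaks. C1-N6 and N8-C5 are triple bonds on the left, and on the right each is a bond of the new ring. The two molecules become one, `c1coc(-[c:5]2[n:8][cH:1][n:6][o:7]2)n1`, with no formal charges drawn on it. It is an oxadiazole, a ring of five atoms. C5 bears the oxazole ring and stands between O7 and N8, while C1 bears the hydrogen and stands between N8 and N6.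

All energies are electronic energies in the gas phase; each reaction energy is taken between the separate, relaxed molecules of the two sides; both levels are run on one set of geometries, from B3LYP-D3(BJ)/def2-SVP. For this step the calculation gives a reaction energy of -57.0 kcal/mol at B3LYP-D3(BJ)/def2-SVP and of -61.1 kcal/mol at ωB97M-V/def2-TZVP; that is a shift of -4.1 kcal/mol. In this class, with 66 steps counted, the shift has its median at -4.7 kcal/mol; -5.3 kcal/mol to -3.6 kcal/mol holds eight of ten; this step, one of those counted, lies inside that span. As to a further step of the class, take 4.7 kcal/mol off the value at B3LYP-D3(BJ)/def2-SVP, and the result estimates its reaction energy at ωB97M-V/def2-TZVP, usually to within 1.1 kcal/mol, as far as that span reaches from the median; the margin is on the shift between the two levels alone, not on how accurate either level is. On this step: -57.0 kcal/mol less 4.7 kcal/mol gives -61.7 kcal/mol, against -61.1 kcal/mol at ωB97M-V/def2-TZVP; the difference, 0.6 kcal/mol, is inside the margin.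

How often such an estimate holds was counted on some computed cases of the class; for further cases it may hold less often.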